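The forecaster's first thought was of two carbonyl groups that should pull hard on a ring alkene. I write the step down before I go any further: `Br[C:3]([CH:6]=[CH2:4])=[CH2:1].CSC1=CC(=O)[CH:5]=[CH:9]C1=O>>CSC1=CC(=O)[C@H:5]2[CH2:1][C:3](Br)=[CH:6][CH2:4][C@H:9]2C1=O`.

The step drawn here, read from left to right, is a Diels-Alder reaction.

Partner A is `[CH2:4]=[CH:6][C:3](=[CH2:1])Br`, which bears C1, C3, C4 and C6, and partner B is `CSC1=CC(=O)[CH:5]=[CH:9]C1=O`, which bears C5 and C9.

I read the drawing. C1 and C4 are the two ends of partner A, and the bromine sits on C3. C5 and C9 are the alkene carbons in the ring of partner B, and each is bonded to a carbonyl carbon. The methylthio group sits on the other alkene of that ring. Two bonds form, C1-C5 and C4-C9. A new six-membered ring closes. C6-C3 rises to a double bond, while C3-C1, C4-C6 and C9-C5 drop to single bonds.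

The forecaster reasoned that the carbonyl groups should lower the empty orbital of the quinone. It expected a fairly low barrier for that reason. The forecaster judged C5 and C9 to be nearly equivalent. The forecaster thought the bromine on C3 would make C4 slightly less nucleophilic than C1. It expected C1-C5 to be somewhat shorter than C4-C9. The forecaster reasoned that a strong dienophile and an exothermic reaction should give an early transition state with long forming bonds.

I turn to the calculation and take the saddle point bond by bond. The optimised structure has a C4-C9 distance of 2.32 Å at the transition state. The forecast of 2.32 Å for C4-C9 came out exactly right, which counts as a hit. For the second forming bond I find a C1-C5 distance of 2.19 Å. The forecast of 2.22 Å for C1-C5 came out 0.03 Å too long, which counts as a hit.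

I need the finished bonds for scale. Next comes a C4-C9 distance of 1.54 Å at the product end of the path, beside a C1-C5 distance of 1.53 Å.

Now I switch from distances to bond orders. By bond order is meant the Wiberg bond order in the IAO basis, by charge the IAO charge, at B3LYP-D3(BJ)/def2-SVP. At the saddle point I count a C4-C9 bond order of 0.30 at the transition state and a C1-C5 bond order of 0.37. The bonds of the old framework stand at a C6-C3 bond order of 1.34, a C4-C6 bond order of 1.54 and a C3-C1 bond order of 1.47.

How far has the structure come? C4-C9 has covered 31% of the way to its product bond order, and C1-C5 has covered 38% of the way to its product bond order. The two forming bonds have made 34% of their change in bond order on average. The blind forecast that the transition state would be early holds: this is an early transition state.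

I take that and turn to the electrons. Which way does charge flow? Partner A has given up 0.14 e of charge at the transition state, and partner B has taken up 0.14 e of charge at the transition state. The frontier orbitals come next. The gap from the HOMO of partner B to the LUMO of partner A at B3LYP-D3(BJ)/def2-SVP, 5.4 eV, is larger than the gap from the HOMO of partner A to the LUMO of partner B at B3LYP-D3(BJ)/def2-SVP, 3.2 eV.

Now I need energies. Here the level is ωB97M-V/def2-TZVP//B3LYP-D3(BJ)/def2-SVP in the gas phase, energies are told in electronic energy and a barrier is measured from the separated molecules, save where something else is named. This step's numbers are for its exo transition state.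

Reshaping the partners has a price. The calculation assigns 19.5 kcal/mol of electronic energy to distort partner A into its transition-state shape at B3LYP-D3(BJ)/def2-SVP in the gas phase. Beside it stands 8.9 kcal/mol of electronic energy to distort partner B into its transition-state shape at B3LYP-D3(BJ)/def2-SVP in the gas phase. Once the partners meet, I find an electronic interaction energy of -19.2 kcal/mol between the two distorted partners at the transition state at B3LYP-D3(BJ)/def2-SVP in the gas phase. For the whole step I write down a -46.0 kcal/mol reaction energy at ωB97M-V/def2-TZVP//B3LYP-D3(BJ)/def2-SVP in the gas phase, in electronic energy, between the separate, relaxed molecules of the two sides.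

One question remains: how high is the saddle point? One set of structures, the saddle point and the minima on both sides as optimised at B3LYP-D3(BJ)/def2-SVP, gives a barrier in electronic energy above the separated molecules in the gas phase of 9.1 kcal/mol at B3LYP-D3(BJ)/def2-SVP, 8.4 kcal/mol at B3LYP-D3(BJ)/6-31G(d), 9.6 kcal/mol at PBE0-D3(BJ)/def2-TZVP, 13.4 kcal/mol at ωB97X-D/def2-SVP and 15.8 kcal/mol at ωB97M-V/def2-TZVP. The blind forecast of 13.5 kcal/mol for the barrier in electronic energy above the separated molecules at ωB97M-V/def2-TZVP//B3LYP-D3(BJ)/def2-SVP in the gas phase came out 2.3 kcal/mol too low.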